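`CC(C)(C)c1cccc([CH:1]=[O+:2][BH3-:6])c1`

Bonds to make and bonds to break: does H6-C1 form and does B6-H6 break as you read `CC(C)(C)c1cccc([CH:1]=[O+:2][BH3-:6])c1>>CC(C)(C)c1cccc([CH2:1][O:2][BH2:6])c1` from left to right? The step drawn here, read from left to right, is a hydride shift from boron to carbon in the Lewis adduct of a borane and a carbonyl compound. Yes, you can see both changes in the hydrogen counts: H6 leaves B6 and passes to C1, so H6-C1 forms and B6-H6 breaks. What is the molecule on the left? You have a benzene ring with a tert-butyl group and, meta to that group, the carbon C1. C1 is bonded to the ring, to one hydrogen and, by a double bond, to O2. O2 has a third bond, to B6, and bears a formal positive charge. B6 holds H6 and two further hydrogens and bears a formal negative charge. And the molecule on the right? Here C1 carries two hydrogens, one of them the former H6, and is bonded to the ring and to O2. C1-O2 drops to a single bond. O2 now has two single bonds, one to C1 and one to B6, and bears no formal charge. B6 is bonded to O2 and two hydrogens, and bears no formal charge either. Where did the two opposite charges of the left side go? You will find none drawn on the right.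

One set of geometries, optimised at B3LYP-D3(BJ)/def2-SVP, serves both levels; by reaction energy is meant the difference between the reactant and the product, each at its lowest located minimum; electronic energies in the gas phase are used throughout. At M06-2X/def2-TZVP this step's reaction energy is -34.4 kcal/mol; at ωB97M-V/def2-TZVP it is -32.5 kcal/mol; that is a shift of +1.9 kcal/mol. In this class, with 253 steps counted, the median shift is +2.2 kcal/mol and eight of ten fall between +1.8 kcal/mol and +2.6 kcal/mol; among those counted, this step lies inside that span. Given a further step of the class, add 2.2 kcal/mol to its reaction energy at M06-2X/def2-TZVP to estimate the one at ωB97M-V/def2-TZVP, give or take 0.4 kcal/mol, as far as that span reaches from the median; that margin is on the change of level alone. For this step the rule yields -34.4 kcal/mol plus 2.2 kcal/mol, that is -32.2 kcal/mol, against -32.5 kcal/mol at ωB97M-V/def2-TZVP, 0.3 kcal/mol away, inside the margin.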